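`C[N:3](C)[C:8](=[O:6])[C:7](=O)NO`

The question is which bonds change in this step, and what correction and margin go with its barrier. As drawn, N3 bears two methyl groups and is bonded to the carbonyl carbon C8; next to C8 stands C7, a second carbonyl carbon, which bears a hydroxyamino group: `C[N:3](C)[C:8](=[O:6])[C:7](=O)NO>>[O+:6]#[C-:8].C[N:3](C)[C:7](=O)NO`. The steps classed with this one are steps that start from one molecule, taken from a public data set and computed anew; they share one pattern of bonds with it: a carbon-nitrogen bond forms, a carbon-carbon bond breaks, a carbon-nitrogen bond breaks and a carbon-oxygen double bond becomes a triple bond. In the steps of one class the same bonds change and the same ones share an atom; the members have at most 10 non-hydrogen atoms. The reactant `C[N:3](C)[C:8](=[O:6])[C:7](=O)NO` is one open-chain molecule: its two carbonyl groups are directly joined, and each carbonyl carbon carries a nitrogen. The bond that forms is N3-C7, which joins the dimethylamino nitrogen to the carbonyl carbon holding the hydroxyamino group. C7-C8 breaks, and this is the link between the two carbonyl carbons. N3-C8 breaks as well, which parts the dimethylamino nitrogen from its original carbon. At the saddle point, three of the four labelled atoms form a ring and the other lies outside it. The new bond at C7 gives `C[N:3](C)[C:7](=O)NO`, in which C7 carries the dimethylamino group beside the hydroxyamino group and its carbonyl oxygen. C8 then bears O6 alone: C8-O6, drawn double in the reactant, is drawn triple in carbon monoxide, `[C-:8]#[O+:6]`, with a formal negative charge on C8 and a formal positive charge on O6. Measured from the minimum at the reactant end of the path, the two barriers share one level, B3LYP-D3(BJ)/def2-SVP in the gas phase, which also gave geometries and harmonic frequencies; in this class one molecule passes through the saddle point. To the electronic barrier is added the change in zero-point energy, the energy that a molecule's vibrations keep even at absolute zero. With zero-point energy the barrier of this step reads 70.4 kcal/mol, in electronic energy 73.0 kcal/mol: they differ by the correction, -2.6 kcal/mol. Among 61 steps of this class the correction runs from -3.6 kcal/mol to -2.3 kcal/mol in four cases of five, with -3.0 kcal/mol as its median; the step told here lies inside that range. With 3.0 kcal/mol taken off, the electronic barrier met the barrier with zero-point energy within 0.7 kcal/mol in at least four of five counted steps; the same serves for a further step of the class. 73.0 kcal/mol less 3.0 kcal/mol leaves 70.0 kcal/mol; computed: 70.4 kcal/mol; the gap, 0.4 kcal/mol, lies inside the margin.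

How often such an estimate holds was counted on some computed cases of the class; for further cases it may hold less often.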